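`CC(=O)N1[CH2:5][CH:1]=[C:6](c2ccccc2)[CH2:4]1`

The question is how high the barrier of this step lies, and which energy that number names. The five-membered ring holds a nitrogen that bears the acetyl group. C4 and C5 are the two ring carbons bonded to that nitrogen, and they carry the named hydrogens, H4 on C4 and H5 on C5. C6 is bonded to C4 and bears the phenyl group. C1 is bonded to C5 and joined to C6 by the drawn double bond. The reaction as drawn is `CC(=O)N1[CH2:5][CH:1]=[C:6](c2ccccc2)[CH2:4]1>>CC(=O)n1[cH:5][cH:1][c:6](-c2ccccc2)[cH:4]1.[H][H]`.

The step drawn here, read from left to right, is a loss of dihydrogen from a five-membered ring (a 1,4-elimination across the ring).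

Reading the two sides, H5-C5 and C4-H4 break and H5-H4 forms. Inside the ring, C5-C1 gains double-bond character, C6-C4 gains double-bond character, and C1-C6 drops to a single bond. How high does the saddle point of this change stand above the reactant? How does that figure move from one kind of energy to the next? And what does the choice of starting point do to it?

Unless something else is named, an energy here is an electronic energy at ωB97M-V/def2-TZVP on geometries from B3LYP-D3(BJ)/def2-SVP in the gas phase, and a barrier is counted from the reactant at its lowest located minimum. On that footing the step has a 60.7 kcal/mol barrier in electronic energy above the reactant at its lowest located minimum at ωB97M-V/def2-TZVP//B3LYP-D3(BJ)/def2-SVP in the gas phase.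

Zero-point energy is the vibrational energy that a molecule keeps even in its lowest vibrational state. With that term in the count, the step stands at a 55.7 kcal/mol barrier in electronic energy with zero-point energy above the reactant at its lowest located minimum at ωB97M-V/def2-TZVP//B3LYP-D3(BJ)/def2-SVP in the gas phase. Going from electronic energy to electronic energy with zero-point energy at B3LYP-D3(BJ)/def2-SVP in the gas phase lowers the barrier, counted from the reactant at its lowest located minimum, by 5.0 kcal/mol. The next kind is enthalpy, and the calculation places the saddle point at a 55.3 kcal/mol barrier in enthalpy above the reactant at its lowest located minimum at ωB97M-V/def2-TZVP//B3LYP-D3(BJ)/def2-SVP in the gas phase. Free energy comes after that, where the step shows a 56.2 kcal/mol barrier in free energy (harmonic, 1 atm) above the reactant at its lowest located minimum at ωB97M-V/def2-TZVP//B3LYP-D3(BJ)/def2-SVP in the gas phase.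

What does the treatment of the low modes do? Handled after Grimme, they give a 56.1 kcal/mol barrier in free energy (low modes after Grimme, 1 atm) above the reactant at its lowest located minimum at ωB97M-V/def2-TZVP//B3LYP-D3(BJ)/def2-SVP in the gas phase. Going from electronic energy to free energy (low modes after Grimme, 1 atm) at B3LYP-D3(BJ)/def2-SVP in the gas phase lowers the barrier, counted from the reactant at its lowest located minimum, by 4.6 kcal/mol. The standard state is the remaining choice. For harmonic modes, the other standard state yields a 56.2 kcal/mol barrier in free energy (harmonic, 1 M) above the reactant at its lowest located minimum at ωB97M-V/def2-TZVP//B3LYP-D3(BJ)/def2-SVP in the gas phase. For the Grimme treatment, it yields a 56.1 kcal/mol barrier in free energy (low modes after Grimme, 1 M) above the reactant at its lowest located minimum at ωB97M-V/def2-TZVP//B3LYP-D3(BJ)/def2-SVP in the gas phase.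

From where is the barrier counted? A single molecule is the reactant here, and the path has a minimum at its reactant end, which is a starting point of its own. Counted from there, the step has a 60.8 kcal/mol barrier in electronic energy above the minimum at the reactant end of the path at ωB97M-V/def2-TZVP//B3LYP-D3(BJ)/def2-SVP in the gas phase.

Where does the step lead? The path ends with a reaction energy in electronic energy between the minima at the two ends of the path at B3LYP-D3(BJ)/def2-SVP in the gas phase that comes to 15.1 kcal/mol. The step has a reaction energy in electronic energy between the minima at the two ends of the path at ωB97M-V/def2-TZVP//B3LYP-D3(BJ)/def2-SVP in the gas phase that comes to 16.4 kcal/mol.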